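The task is to follow the reaction `COC(=O)[C:6](C#N)=[N+:1]=[N-:9].COC[CH:2]=[S:8]>>COC[C@@H:2]1[N:9]=[N:1][C@:6](C#N)(C(=O)OC)[S:8]1` along its path from the reactant end to the product end.

Two bonds have to be made, C6-S8 and N9-C2. The atoms stay joined at C6-N1 and at S8-C2, and each of these drops to a single bond.

The partners come next. In `COC(=O)[C:6](C#N)=[N+:1]=[N-:9]`, C6 carries the ester group and the cyano group and is joined to N1, and N1 is joined to the terminal nitrogen N9. N1 bears a formal positive charge and N9 a formal negative one. In `COC[CH:2]=[S:8]`, C2 carries the methoxymethyl group and a hydrogen and is doubly bonded to S8. The ester, cyano and methoxymethyl groups stay as they are in the drawing.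

C6 has to bond to S8, and N9 has to bond to C2. The chain of C6, N1 and N9 then closes with C2 and S8 into a five-membered ring, and that ring is the drawn product `COC[C@@H:2]1[N:9]=[N:1][C@:6](C#N)(C(=O)OC)[S:8]1`. Both formal charges are gone in this drawing. C2 and C6 are stereocentres there, each with four different substituents.

As drawn, from left to right, this step is a 1,3-dipolar cycloaddition of a diazo compound to a thiocarbonyl group.

The structures leave the energies open, and these now have to come from the calculation. The path has a single stage. For the numbers that come now, unless something else is named, barriers are counted from the complex of the two partners and given in electronic energy, in the gas phase, at B3LYP-D3(BJ)/def2-SVP. For the bonds, by bond order is meant the Wiberg bond order in the IAO basis.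

The atoms to watch are C6 and S8, and N9 and C2. Once 23% of the stretch of the path in which the bonds change lies behind, the electronic energy at B3LYP-D3(BJ)/def2-SVP in the gas phase has come to 13.6 kcal/mol above the complex of the two partners; C6-S8 measures 2.66 Å (bond order 0.12), N9-C2 measures 2.37 Å (0.15).

Where does the transition state lie? 46% of the stretch of the path in which the bonds change lies before the transition state.

How high does it stand? The calculation finds a barrier that comes to 17.5 kcal/mol above the complex of the two partners, in electronic energy at B3LYP-D3(BJ)/def2-SVP in the gas phase. Beside it stands a barrier that comes to 20.1 kcal/mol above the complex of the two partners, in electronic energy at ωB97M-V/def2-TZVP//B3LYP-D3(BJ)/def2-SVP in the gas phase.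

How far have the two forming bonds come at that saddle point? At the transition state the two forming bonds stand, on average, at 36% of their change in bond order; under 40% counts as early and over 60% as late, so it is early; the per cent of the stretch measures something else, the place on the way.

Then the same four atoms, C6, S8, N9 and C2, come up again. Once 98% of the stretch of the path in which the bonds change lies behind, the electronic energy at B3LYP-D3(BJ)/def2-SVP in the gas phase has come to 6.5 kcal/mol below the complex of the two partners; C6-S8 measures 1.99 Å (bond order 0.86), N9-C2 measures 1.48 Å (0.99). At 98% of that stretch the path is not yet at its end: the energy there lies 4.5 kcal/mol above the minimum at the product end of the path. The whole path has a -11.0 kcal/mol reaction energy between the minima at the two ends of the path, in electronic energy at B3LYP-D3(BJ)/def2-SVP in the gas phase.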